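Take the drawing in front of you: `N#CC[N:1]=[N+:7]=[N-:6].COc1cccc([C:2]#[CH:9])c1>>COc1cccc(-[c:2]2[n:1](CC#N)[n:7][n:6][cH:9]2)c1`.

The forecaster reasoned from this drawing that both new bonds would form in one step with no intermediate, though to unequal degrees. As drawn, from left to right, this step is a 1,3-dipolar cycloaddition of an azide to an alkyne. Partner A is `N#CC[N:1]=[N+:7]=[N-:6]`, which bears N1, N6 and N7, and partner B is `[CH:9]#[C:2]c1cccc(OC)c1`, which bears C2 and C9. Now read the atoms off for yourself. N1 carries the cyanomethyl group, C2 carries the methoxyphenyl ring, and C9 carries its hydrogen. Two bonds form, N1-C2 and N6-C9, and the drawn product holds a ring of five atoms.

What should you make of the substituents if you have only these structures? The forecaster reasoned that the cyanomethyl group would pull electron density out of the azide unit. It thought that the methoxyphenyl ring could push density toward C9. It also judged that the ring would make C2 the harder carbon to reach. From this the forecaster expected C9 to reach out to N6 more readily. N6-C9 should therefore be clearly the shorter forming bond at the saddle point, and N1-C2 should be the longer one.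

How high should the barrier be? The forecaster argued that an addition of this kind without a catalyst would be slow. It reasoned that bringing two molecules together would add a large penalty on top of the electronic barrier. It judged that placing the aryl ring beside the substituted nitrogen would nudge the value up a little.

And where on the path should the saddle point lie? The forecaster concluded from the two long forming bonds that it would sit in the middle.

Now let us open the calculation and take the same questions in turn. The path has a single stage, and the saddle point has a single imaginary frequency of 424i cm-1.

How long are the forming bonds there? The optimised structure has an N1-C2 distance of 2.28 Å at the transition state. The forecast of 2.30 Å for N1-C2 turned out 0.02 Å too long, which counts as a hit. The other forming bond comes out with an N6-C9 distance of 2.11 Å. The forecast of 2.16 Å for N6-C9 turned out 0.05 Å too long, which counts as a hit. For comparison, the finished ring has an N1-C2 distance of 1.37 Å at the product end of the path and an N6-C9 distance of 1.36 Å.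

What do you find if you look at the bonding and set the distances aside? A word on terms: bond orders are Wiberg bond orders in the IAO basis and charges are IAO charges, at B3LYP-D3(BJ)/def2-SVP. You can read off an N1-C2 bond order of 0.22 at the transition state and an N6-C9 bond order of 0.34. The bonds of the two partners stand beside them with an N1-N7 bond order of 1.43, an N7-N6 bond order of 2.11 and a C2-C9 bond order of 2.50.

How far have the new bonds come? N1-C2 stands at 18% of its change in bond order, and N6-C9 stands at 25% of its change in bond order. The two forming bonds have made 21% of their change in bond order on average, with a synchronicity of 0.84 at the transition state. The blind forecast that the transition state would be central does not hold: the transition state is early.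

Which pair of frontier orbitals should you look at? The gap from the HOMO of partner A to the LUMO of partner B at B3LYP-D3(BJ)/def2-SVP, 6.8 eV, is larger than the gap from the HOMO of partner B to the LUMO of partner A at B3LYP-D3(BJ)/def2-SVP, 4.6 eV.

Now we turn to energies, and you need the convention. Unless something else is named, an energy here is a free energy (harmonic, 1 M) at ωB97M-V/def2-TZVP on geometries from B3LYP-D3(BJ)/def2-SVP in the gas phase and a barrier is counted from the separated molecules.

What does it cost to bend each partner into its saddle-point shape? The electronic distortion energy of partner B at B3LYP-D3(BJ)/def2-SVP in the gas phase, 7.0 kcal/mol, is smaller than that of partner A, 19.8 kcal/mol. Against that cost stands an electronic interaction energy of -17.2 kcal/mol between the two distorted partners at the transition state at B3LYP-D3(BJ)/def2-SVP in the gas phase. The electronic climb comes out as a 9.7 kcal/mol barrier at B3LYP-D3(BJ)/def2-SVP in the gas phase, in electronic energy, above the separated molecules.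

What happens once a continuum surrounds the molecules? Going from the gas phase to the SMD (solvation model based on density) continuum model of acetonitrile at B3LYP-D3(BJ)/def2-SVP, in electronic energy, raises the barrier, counted from the separated molecules, by 2.8 kcal/mol. For the other medium, going from the gas phase to the SMD (solvation model based on density) continuum model of toluene at B3LYP-D3(BJ)/def2-SVP, in electronic energy, moves the barrier, counted from the separated molecules, by 0.9 kcal/mol: the two values count as about the same.

The step as a whole comes with a -58.1 kcal/mol reaction energy at ωB97M-V/def2-TZVP//B3LYP-D3(BJ)/def2-SVP in the gas phase, in free energy (harmonic, 1 M), between the separate, relaxed molecules of the two sides.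

That leaves the question of the free-energy barrier, so how high is it? On the geometries optimised at B3LYP-D3(BJ)/def2-SVP, the saddle point's and those of the minima on both sides, the barrier in free energy (harmonic, 1 M) above the separated molecules in the gas phase comes to 21.1 kcal/mol at B3LYP-D3(BJ)/def2-SVP, 28.0 kcal/mol at B3LYP/6-31G(d), 19.6 kcal/mol at B3LYP-D3(BJ)/6-31G(d), 21.2 kcal/mol at PBE0-D3(BJ)/def2-SVP and 27.7 kcal/mol at ωB97M-V/def2-TZVP. The blind forecast of 35.0 kcal/mol for the barrier in free energy (harmonic, 1 M) above the separated molecules at ωB97M-V/def2-TZVP//B3LYP-D3(BJ)/def2-SVP in the gas phase turned out 7.3 kcal/mol too high.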